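How far can I get on the barrier and the transition state of `C[C:5]#[N+:4][CH2-:6].C/[CH:2]=[CH:1]\C=O>>C[C:5]1=[N:4][CH2:6][C@H:1](C=O)[C@@H:2]1C` if I look at nothing but the structures?

Seeing those structures, the forecaster thought of the molecule with N4 as a strongly electron-rich dipole. As drawn, from left to right, this step is a 1,3-dipolar cycloaddition of a nitrile ylide to an alkene. Partner A is `[CH2-:6][N+:4]#[C:5]C`, which bears N4, C5 and C6, and partner B is `C/[CH:2]=[CH:1]\C=O`, which bears C1 and C2.

Read the drawing slowly. In partner A, N4 sits between C5, which carries a methyl group, and C6, a methylene end. In partner B, C1 carries the aldehyde group and C2 carries a methyl group. In the same step C5-C2 and C6-C1 form, C2-C1 drops to a single bond, and C5-N4 drops from a triple to a double bond. The product holds a five-membered ring with a carbon-nitrogen double bond.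

Now follow the reasoning from there. The forecaster reasoned that the filled orbital of partner A would feed the empty orbital of partner B. It reasoned that the empty orbital would be largest on C2 and the filled one largest on C5. The forecaster concluded that C5-C2 should be the shorter forming bond at the transition state and that C6-C1 should still be long. The forecaster argued that the aldehyde group on C1 would pull density out of the double bond and ease the climb, and that the methyl group on C2 would work slightly against it. The forecaster judged that a reactive dipole and a good electronic match should help further, and it guessed a figure for the climb from the separated molecules. The forecaster expected an early transition state, with both new bonds still stretched.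

Let us now go to the calculation, one item at a time, and begin with the geometry. The optimised saddle point has C5-C2 measuring 2.34 Å at the transition state: the forecast of 2.25 Å for C5-C2 was 0.09 Å too short, which counts as a hit. The second new bond needs the same check. There the geometry shows C6-C1 measuring 2.82 Å. The forecast of 2.65 Å for C6-C1 was 0.17 Å too short. For a sense of scale, look at the finished ring, which has C5-C2 measuring 1.53 Å at the product end of the path and C6-C1 measuring 1.54 Å.

Next come the energies. Unless the sentence names something else, read every energy as electronic energy at ωB97X-D/def2-TZVP on geometries from B3LYP-D3(BJ)/def2-SVP in the gas phase and every barrier as measured from the separated molecules. The saddle point stands at a barrier that comes to 3.5 kcal/mol above the complex of the two partners, in electronic energy at ωB97X-D/def2-TZVP//B3LYP-D3(BJ)/def2-SVP in the gas phase. For the same saddle point the calculation has a barrier that comes to -0.3 kcal/mol above the separated molecules, in electronic energy at ωB97X-D/def2-TZVP//B3LYP-D3(BJ)/def2-SVP in the gas phase; the blind forecast of 9.0 kcal/mol for the barrier in electronic energy above the separated molecules at ωB97X-D/def2-TZVP//B3LYP-D3(BJ)/def2-SVP in the gas phase was 9.3 kcal/mol too high. The separated molecules first bind to a complex that lies 3.8 kcal/mol below them; the saddle point lies above that complex and below the separated molecules: hence the minus sign.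

Reshaping the two molecules for the saddle point has its price, and the electronic distortion energy of partner A at B3LYP-D3(BJ)/def2-SVP in the gas phase, 5.4 kcal/mol, is larger than that of partner B, 3.7 kcal/mol. Set against that price is an electronic interaction energy of -13.1 kcal/mol between the two distorted partners at the transition state at B3LYP-D3(BJ)/def2-SVP in the gas phase. For the step as a whole, the calculation arrives at a -73.4 kcal/mol reaction energy between the separate, relaxed molecules of the two sides, in electronic energy at ωB97X-D/def2-TZVP//B3LYP-D3(BJ)/def2-SVP in the gas phase.

One question remains: how far have the bonds come at the saddle point? Charges are IAO charges and bond orders are Wiberg bond orders in the IAO basis, at B3LYP-D3(BJ)/def2-SVP. The two new bonds show C5-C2 with a bond order of 0.25 at the transition state and C6-C1 with a bond order of 0.11. The two bonds already present in the partners show C2-C1 with a bond order of 1.58 and C6-N4 with a bond order of 1.51. Expressed as progress, C5-C2 has made 22% of its change in bond order, and C6-C1 has made 10% of its change in bond order. The two forming bonds have made 16% of their change in bond order on average. The blind forecast that the transition state would be early holds: this is an early transition state.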